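`O=c1o[cH:6][cH:1][cH:4][c:2]1C(F)(F)F.[CH:9]#[CH:7]>>O=C1O[C@H:6]2[CH:1]=[CH:4][C@:2]1(C(F)(F)F)[CH:9]=[CH:7]2`

`O=c1o[cH:6][cH:1][cH:4][c:2]1C(F)(F)F.C1CC1[C:9]#[CH:7]>>O=C1O[C@@H:6]2[CH:1]=[CH:4][C@@:2]1(C(F)(F)F)[C:9](C1CC1)=[CH:7]2`

One class holds both reactions shown: taken from left to right as drawn, either one is a Diels-Alder reaction of a 2-pyrone with an alkyne.

One change between the two: C9 carries a hydrogen in the hydrogen member and a cyclopropyl group in the cyclopropyl member. Left-hand side, both members: two molecules. One is the pyrone, a six-membered ring made of the ring oxygen, the carbonyl carbon, C6, C1, C4 and C2, with the trifluoromethyl group on C2. The other is the alkyne, with C9 triple-bonded to C7. Right-hand side, both members: one bicyclic molecule. New on this side are the bonds C2-C9 and C6-C7, so C2 and C6 are now joined by three bridges of two atoms each: C4 and C1, C9 and C7, and the carbonyl carbon with the ring oxygen. No link between two atoms is gone. C9-C7 is a triple bond on the left and a double bond on the right. C4-C1 is a double bond on the right, and C2-C4 and C1-C6 are single bonds there; on the left all three are bonds of the pyrone ring. The cyclopropyl group stands on C9 on both sides, directly on an atom whose bonds change: on the left it is on an alkyne carbon, on the right on a double-bond carbon joined to C2. In the hydrogen member, a hydrogen holds that place.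

The four reaction energies are computed at B3LYP-D3(BJ)/def2-SVP for the gas phase; lower means further towards the negative; at 1.0 kcal/mol or less apart, two reaction energies are too close to call; either member's reaction energy is a difference between the separate, relaxed molecules of the two sides: right-hand side less left-hand side; reactants and products keep the structures optimised at B3LYP-D3(BJ)/def2-SVP, where their harmonic frequencies are computed as well; free energy is meant at 298.15 K, with each molecule as an ideal gas at 1 atm; a product that is one molecule has less free motion than the two reactants had, and only the free energy counts that loss of entropy.

In electronic energy the hydrogen member shows a reaction energy of -38.8 kcal/mol, the cyclopropyl member one of -37.6 kcal/mol; the hydrogen member's reaction energy is the lower of the two, by 1.2 kcal/mol.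

In free energy the reaction energy of the hydrogen member is -22.6 kcal/mol and that of the cyclopropyl member -19.0 kcal/mol; the difference comes to 3.6 kcal/mol, and the lower value belongs to the hydrogen member.

The difference, the cyclopropyl member's reaction energy less the hydrogen member's, is itself a reaction energy: that of a formal exchange, the cyclopropyl member's reaction run forwards and the hydrogen member's run backwards.

As the kind of energy changes, the hydrogen member's reaction energy shifts by +16.2 kcal/mol, the cyclopropyl member's by +18.6 kcal/mol; that takes the difference from +1.2 kcal/mol to +3.6 kcal/mol: a change of 2.4 kcal/mol.

For this class the count runs over 533 pairs, which draw on 315 reactions: the median shift of a reaction energy is 17.9 kcal/mol in size, the median change of a difference 0.6 kcal/mol; eight in ten differences change by 1.9 kcal/mol or less; 414 pairs can be ranked in electronic energy, and in free energy the ranking is unchanged in 359, reversed in 2 and lost, as too close, in 53; this pair was itself counted.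

For a pair of the class that was not counted, the difference in free energy can be put equal to the one in electronic energy, a rule that is off by 1.9 kcal/mol or less eight times out of ten; the ranking is kept in 359 of 414 ranked pairs; single reaction energies are shifted at least twice as much, 17.9 kcal/mol against 0.6 kcal/mol in the median; agreement between the two settings is counted; the accuracy of the harmonic treatment is a separate matter.

For this pair the rule is off by 2.4 kcal/mol, a miss outside the 1.9 kcal/mol that covers eight pairs in ten; and the hydrogen member keeps the lower reaction energy from electronic energy to free energy.

How often such an estimate holds was counted on some computed cases of the class; for further cases it may hold less often.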